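`CS[c:2]1o[cH:9][cH:6][cH:1]1.N#C[C:3]#[C:5]C#N>>CS[C@@:2]12O[C@@H:9]([CH:6]=[CH:1]1)[C:5](C#N)=[C:3]2C#N`

`CC[c:2]1o[cH:9][cH:6][cH:1]1.N#C[C:3]#[C:5]C#N>>CC[C@:2]12O[C@H:9]([CH:6]=[CH:1]1)[C:5](C#N)=[C:3]2C#N`

The two reactions drawn here belong to one class: read from left to right, each is a Diels-Alder reaction with an alkyne as the dienophile.

The dienophile is the same in both reactions: dicyanoacetylene, in which the triple bond C3-C5 carries one cyano group on each carbon. The diene in each is a furan ring of five atoms, with the ring oxygen bonded to C2 and C9 and the ring completed by C1 and C6. Two bonds form: C2-C3 and C9-C5. No bond breaks as drawn. Within the furan ring, C1-C6 rises to a double bond, C2-C1 drops to a single bond and C6-C9 drops to a single bond, while C3-C5 is drawn as a double bond in the products. The one group that is changed sits on C2, an atom that gains a bond. In the methylthio member, C2 carries a methylthio group, attached through sulfur; in the ethyl member, it carries an ethyl group, attached through its methylene carbon. C9, the other furan carbon that gains a bond, carries a hydrogen in both members. Each product is bicyclic: a six-membered carbon ring of C2, C3, C5, C9, C6 and C1, bridged across C2 and C9 by the ring oxygen, with the cyano groups on C3 and C5.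

Electronic energy and the gas phase apply to every barrier here; for either member a barrier is the height above the separated molecules; one set of geometries, from B3LYP-D3(BJ)/def2-SVP, serves both levels; which barrier is the lower is said only for gaps over 1.0 kcal/mol. The methylthio member's barrier stands at 19.5 kcal/mol and the ethyl member's at 19.6 kcal/mol at B3LYP/def2-SVP; with 0.1 kcal/mol between the two, the barriers are too close to call. At B3LYP-D3(BJ)/def2-SVP one finds a barrier of 9.8 kcal/mol for the methylthio member and of 11.0 kcal/mol for the ethyl member; the methylthio member's is the lower by 1.2 kcal/mol. The barriers move by -9.7 kcal/mol for the methylthio member and by -8.6 kcal/mol for the ethyl member between B3LYP/def2-SVP and B3LYP-D3(BJ)/def2-SVP; the gap, the ethyl member's barrier less the methylthio member's, goes from +0.1 kcal/mol to +1.2 kcal/mol: a move of 1.1 kcal/mol. With 67 pairs of 89 reactions of this class counted, the same change of level moves a barrier by 8.7 kcal/mol in the median and a pair's gap by 0.3 kcal/mol, sizes without sign; eight of ten gaps move by 0.9 kcal/mol or less; the order that is called at B3LYP/def2-SVP, in 44 pairs, stands at B3LYP-D3(BJ)/def2-SVP in 41, is turned round in none and is too close to call in 3; this pair is among those counted. Should a further pair of this class come up, the estimate of the gap at B3LYP-D3(BJ)/def2-SVP is the gap at B3LYP/def2-SVP, to within 0.9 kcal/mol in eight cases of ten; the barriers themselves move at least twice as far: 8.7 kcal/mol in the median against 0.3 kcal/mol; these numbers leave aside how near either level comes to the truth. With 1.1 kcal/mol, the move of this pair's gap lies beyond the allowance of 0.9 kcal/mol; and an order that cannot be called at B3LYP/def2-SVP is called at B3LYP-D3(BJ)/def2-SVP: the lower barrier is the methylthio member's.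

How often such an estimate holds was counted on some computed cases of the class; for further cases it may hold less often.

On the same geometries the more reliable ωB97M-V/def2-TZVP gives barriers of 13.8 kcal/mol for the methylthio member and 12.3 kcal/mol for the ethyl member. By those values the ethyl member has the lower barrier, the reverse of the order found above.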